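`C[N:5]1[CH2:9][C@@:6](C)(c2cccc([N+](=O)[O-])c2)[C:1]1=O`

Start with the bonds that have to change, and keep the labels in front of you. Two bonds must break, C6-C1 and C9-N5, and the drawing asks you to make no new one between separate atoms. What it does ask is this: C6-C9 rises to a double bond, and N5-C1 rises to a double bond. Here is the whole reaction as drawn: `C[N:5]1[CH2:9][C@@:6](C)(c2cccc([N+](=O)[O-])c2)[C:1]1=O>>C[N:5]=[C:1]=O.C[C:6](c1cccc([N+](=O)[O-])c1)=[CH2:9]`. As drawn, from left to right, this step is a [2+2] cycloreversion of a beta-lactam to an alkene and an isocyanate.

Now read the reactant with me. It is a four-membered ring, `C[N:5]1[CH2:9][C@@:6](C)(c2cccc([N+](=O)[O-])c2)[C:1]1=O`. Walk round it: N5 is joined to C9, C9 to C6, C6 to C1, and C1 back to N5. N5 carries a methyl group, and C1 carries the carbonyl oxygen. C9 is a methylene, while C6 carries a methyl group and a meta-nitrophenyl ring. Now cut the two bonds in your head and see what each fragment keeps. One holds N5 and C1 with the oxygen, and that is the methyl isocyanate `CN=C=O`. The other holds C6 and C9 with the methyl group and the nitrophenyl ring, and that is the alkene `C=C(C)c1cccc([N+](=O)[O-])c1`.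

Between those structures lies the path, and you will follow it from the reactant end. You need two conventions for that. Unless something else is named, an energy here is an electronic energy at B3LYP-D3(BJ)/def2-SVP in the gas phase and a barrier is counted from the minimum at the reactant end of the path. Also, the bond orders are of Wiberg's kind, in the IAO basis.

Keep your eye on C6-C1 and C9-N5. 5% of the way along the stretch of the path in which the bonds change, the electronic energy at B3LYP-D3(BJ)/def2-SVP in the gas phase lies 20.2 kcal/mol above the minimum at the reactant end of the path; C6-C1 measures 1.58 Å (bond order 0.84), C9-N5 measures 1.69 Å (0.89). The path has a single stage.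

How high is the barrier, then? The climb comes out as a barrier of 55.0 kcal/mol at B3LYP-D3(BJ)/def2-SVP in the gas phase, in electronic energy, above the minimum at the reactant end of the path. Beside it stands a barrier of 58.2 kcal/mol at ωB97M-V/def2-TZVP//B3LYP-D3(BJ)/def2-SVP in the gas phase, in electronic energy, above the minimum at the reactant end of the path.

Where does the transition state lie? The transition state comes at 64% of the stretch of the path in which the bonds change. And how far have the two breaking bonds come there? At the transition state the two breaking bonds stand, on average, at 64% of their change in bond order; under 40% counts as early and over 60% as late, so it is late; the per cent of the stretch measures something else, the place on the way.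

Now look at C6-C1 and C9-N5 once more, at the saddle point. 64% of the way along the stretch of the path in which the bonds change, the electronic energy at B3LYP-D3(BJ)/def2-SVP in the gas phase lies 55.0 kcal/mol above the minimum at the reactant end of the path; C6-C1 measures 1.99 Å (bond order 0.36), C9-N5 measures 2.13 Å (0.30). At 64% of that stretch the path is not yet at its end: the energy there lies 48.2 kcal/mol above the minimum at the product end of the path. The calculation gives a 6.8 kcal/mol reaction energy at B3LYP-D3(BJ)/def2-SVP in the gas phase, in electronic energy, between the minima at the two ends of the path.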